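`Clc1ccc([C:6]#[N+:7][S-:1])cc1.C[C:9]#[CH:4]>>C[c:9]1[c:6](-c2ccc(Cl)cc2)[n:7][s:1][cH:4]1`

`Clc1ccc([C:6]#[N+:7][S-:1])cc1.C1CC1[C:9]#[CH:4]>>Clc1ccc(-[c:6]2[n:7][s:1][cH:4][c:9]2C2CC2)cc1`

Read from left to right, both reactions drawn here are of one class: each is a 1,3-dipolar cycloaddition of a nitrile sulfide to an alkyne.

The two structures differ at one position: the group on C9 is a methyl group in the methyl member and a cyclopropyl group in the cyclopropyl member. This group stands directly on a reacting atom, and C9 gains a new bond in the reaction. The alkyne is propyne in the methyl member and cyclopropylacetylene in the cyclopropyl member; in both, its other carbon, C4, is a terminal carbon carrying one hydrogen. The second reactant is the same molecule in both members: a nitrile sulfide in which C6 is triple-bonded to N7, which bears a formal positive charge and is joined to S1, which bears a formal negative charge. C6 also carries a benzene ring with a chlorine atom at the position opposite the point of attachment.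

In both members, two bonds form, C6-C9 and S1-C4, and none breaks as drawn. C6-N7 and C9-C4, each drawn triple in its reactant, appear as ring bonds in the product.

Each product contains a five-membered isothiazole ring. The ring runs through S1, N7, C6, C9 and C4 and closes through the bond from C4 to S1. The chlorophenyl ring stands on C6, the methyl or cyclopropyl group on C9, and the hydrogen on C4.

Which barrier is the lower is said only for gaps over 1.0 kcal/mol; the kind of energy and the level stay the same throughout: electronic energy, at B3LYP-D3(BJ)/def2-SVP; the geometries come from the gas phase for both media; both members' barriers are counted from the separated molecules.

In the gas phase, the methyl member has a barrier of 9.9 kcal/mol and the cyclopropyl member one of 8.6 kcal/mol, a gap of 1.3 kcal/mol with the cyclopropyl member as the lower.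

For the methyl member the barrier in a conductor-like polarizable continuum model of toluene is 11.2 kcal/mol, for the cyclopropyl member it is 9.9 kcal/mol: the two lie 1.3 kcal/mol apart, and the cyclopropyl member has the lower barrier.

Set against the gas phase, the conductor-like model of toluene moves the methyl member's barrier by +1.3 kcal/mol and the cyclopropyl member's by +1.3 kcal/mol; the gap, the cyclopropyl member's barrier less the methyl member's, stays at -1.3 kcal/mol: unchanged to the tenth.

With 343 pairs of 273 reactions of this class counted, barriers move by 1.2 kcal/mol in the median, gaps by 0.1 kcal/mol, each taken without its sign; in eight of ten pairs the gap moves by 0.3 kcal/mol at most; among the 116 pairs with a called gap in the gas phase the order is the same in the conductor-like model of toluene for 105, the other way round for none and too close to call for 11; this pair is among those counted.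

If a further pair of this class is in question, the gap in the gas phase carries over to the conductor-like model of toluene as it is, within 0.3 kcal/mol in eight cases of ten; a single barrier is another matter: its median move, 1.2 kcal/mol, is at least twice the gap's, 0.1 kcal/mol; how true the continuum model is lies outside these numbers.

For this pair the gap's move is 0.0 kcal/mol: within the 0.3 kcal/mol that covers eight cases of ten; the pair's order holds: the cyclopropyl member has the lower barrier in the gas phase and in the conductor-like model of toluene.

How often such an estimate holds was counted on some computed cases of the class; for further cases it may hold less often.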